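Question: how does the open chain `C=CN=C=N` close to the ring `[H]/N=C1/CC=N1`, where on the path does the transition state lie, and how high is the barrier?

Start from the structures as drawn, `N=[C:8]=[N:3][CH:1]=[CH2:6]>>[H]/N=[C:8]1\[N:3]=[CH:1][CH2:6]1`. C6 is a terminal methylene carbon, doubly bonded to C1. C1 carries one hydrogen and is singly bonded to N3. N3 is doubly bonded to C8, and C8 holds a second double bond to an outer nitrogen that bears a hydrogen. C8 is therefore a carbon with two cumulated double bonds, and the chain from C6 over C1 and N3 to C8 has four atoms. In the product C6-C8 forms, so a ring of four atoms closes. C1-C6 drops to a single bond. C1-N3 rises to a double bond. N3-C8 drops to a single bond. The outer double bond from C8 to nitrogen stays where it is drawn.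

What would one expect from these structures alone? The forecaster pictured a ring closure of a four-atom pi system, in which the methylene end would have to twist as C6 comes toward C8. The forecaster reasoned that the small ring should cost energy while the open chain would enjoy conjugation, so the step was expected to run uphill. It reasoned that some polar help between C8 and C6 might ease the closure, but that nothing would bring the barrier down dramatically, so a high barrier was expected. Because the step was thought to be uphill, the forecaster concluded that the transition state should look like the product and would be late. The forecaster assumed that one bond closing through one saddle point would give a path in one stage.

Now follow the path from the reactant end, watching the distance between the two chain ends. Two conventions apply: unless something else is named, an energy here is an electronic energy at B3LYP-D3(BJ)/def2-SVP in the gas phase, and a barrier is counted from the minimum at the reactant end of the path, and the bond orders are of Wiberg's kind, in the IAO basis. Near the start of the stretch, at 2% of the stretch of the path in which the bonds change the electronic energy at B3LYP-D3(BJ)/def2-SVP in the gas phase is 28.8 kcal/mol above the minimum at the reactant end of the path, with C6-C8 at 2.31 Å (bond order 0.12). The next thing to look for is the top of the profile. The calculation finds a 45.6 kcal/mol barrier in electronic energy above the minimum at the reactant end of the path at B3LYP-D3(BJ)/def2-SVP in the gas phase, and beside it stands a 41.8 kcal/mol barrier in electronic energy above the minimum at the reactant end of the path at ωB97M-V/def2-TZVP//B3LYP-D3(BJ)/def2-SVP in the gas phase. On the height: the blind forecast of 38.0 kcal/mol for the barrier in electronic energy above the minimum at the reactant end of the path at B3LYP-D3(BJ)/def2-SVP in the gas phase came out 7.6 kcal/mol too low. As for where the top lies, the blind forecast that the transition state would be late does not hold: judged by how far the bond changes have come, the transition state is central. Look then at the same two carbons close to the product end, where at 96% of the stretch of the path in which the bonds change the electronic energy at B3LYP-D3(BJ)/def2-SVP in the gas phase is 22.6 kcal/mol above the minimum at the reactant end of the path, with C6-C8 at 1.68 Å (bond order 0.90). The blind forecast that the path would run in one stage holds: the path has a single stage.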